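The groups around the reacting atoms can be read from the drawn reaction, `Brc1ccc([CH2:6][OH:4])cc1.C[C:3](C(F)(F)F)=[O:5]>>Brc1ccc([CH:6]=[O:4])cc1.C[C@@H:3](C(F)(F)F)[OH:5]`. Two molecules stand on the left. In the alcohol `[OH:4][CH2:6]c1ccc(Br)cc1`, C6 is a methylene carbon: it bears the hydroxyl oxygen O4, the hydrogen H6, a second hydrogen that stays in place, and a para-bromophenyl group. O4 in turn bears H4, so the two hydrogens that matter stand on neighbouring atoms. In the ketone `C[C:3](=[O:5])C(F)(F)F`, C3 is the carbonyl carbon, double-bonded to O5 and flanked by a methyl group and a trifluoromethyl group. C3 and O5 are neighbours as well, so each molecule brings one pair of joined atoms to the step. The bromophenyl group, the methyl group and the trifluoromethyl group hold no bond that changes; they stay as drawn on both sides. On the right, the same atoms stand in a new arrangement. The alcohol has become the aldehyde `[O:4]=[CH:6]c1ccc(Br)cc1`: H6-C6 breaks, O4-H4 breaks, and C6-O4 rises to a double bond. The ketone has become the secondary alcohol `C[C@H:3]([OH:5])C(F)(F)F`: H6-C3 forms, H4-O5 forms, and C3-O5 drops to a single bond. C3 now carries four different groups, hydrogen, hydroxyl, methyl and trifluoromethyl, and the product is drawn as one configuration at that centre. So the step moves two hydrogens from one molecule to the other, H6 from carbon to carbon and H4 from oxygen to oxygen. One carbonyl group is lost and one is gained, and the same goes for one hydroxyl group, so the drawn bonds on the two sides are of the same kinds in the same numbers.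

No structure was relaxed in a solvent: each number there rests on single points at the gas-phase geometries and is set against the gas phase; energies are electronic, at B3LYP-D3(BJ)/def2-SVP, the barrier counted from the complex of the two partners; 0.5 kcal/mol or less counts as about the same. H6 and H4 are the atoms that have to cross between the two molecules. The calculation finds a barrier of 27.5 kcal/mol in the gas phase. The conductor-like model lowers the barrier by 0.9 kcal/mol in acetonitrile and lowers it by 0.4 kcal/mol in toluene: the second counts as about the same as in the gas phase. SMD lowers the barrier by 1.3 kcal/mol in acetonitrile and lowers it by 0.8 kcal/mol in toluene. Which of the two continuum models is used, the conductor-like one or SMD, moves the barrier by no more than 0.5 kcal/mol for either solvent. By charge is meant the IAO charge. The named atoms are the carbons C3 and C6, the oxygens O4 and O5 and the hydrogens H6 and H4, and at them H6-C6 and O4-H4 break, H6-C3 and H4-O5 form, C6-O4 rises to a double bond and C3-O5 drops to a single bond. Signs aside, the named atoms bear about as much charge at the transition state as at the reactant end of the path. Of every 100 steps computed alike whose named atoms bear about as much charge, signs aside, at the transition state, acetonitrile in the conductor-like model lowers the barrier in 46, leaves it about the same in 36 and raises it in 18: this step is one of the 46 with the lower barrier; in SMD acetonitrile lowers this step's barrier.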